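`N#C[C@H:3]1[C:4](=O)[CH:5]=[C:1]1c1ccccc1F`

A cyano group and one hydrogen sit on C3, a stereocentre of the four-membered ring, and C3 is joined directly to the carbonyl carbon C4. An ortho-fluorophenyl group sits on C1, an alkene carbon joined to C3 and doubly bonded to C5, which carries one hydrogen and is joined to C4. The reaction as drawn is `N#C[C@H:3]1[C:4](=O)[CH:5]=[C:1]1c1ccccc1F>>N#C/[CH:3]=[C:1](\c1ccccc1F)[CH:5]=[C:4]=O`. The step drawn here, read from left to right, is an electrocyclic ring opening of a cyclobutenone to a vinylketene. C4-C3 breaks, and the four-membered ring opens to a chain of the same four carbons. Along that chain, C1-C3 rises to a double bond, C5-C1 drops to a single bond and C4-C5 rises to a double bond. On the product side, C3 is an alkene carbon and no longer a stereocentre, and the new double bond is drawn with the cyano group cis to the aryl ring on C1. C4 is the middle carbon of the ketene unit, doubly bonded both to C5 and to oxygen. The comparison is of electronic energies in the gas phase; a reaction energy is the difference between the minima at the two ends of the path; the geometries come from B3LYP-D3(BJ)/def2-SVP and stay the same at both levels. From B3LYP-D3(BJ)/def2-SVP to B3LYP-D3(BJ)/def2-TZVP this step's reaction energy goes from -2.2 kcal/mol to -4.4 kcal/mol: a shift of -2.2 kcal/mol. Among the 127 steps counted for this class, the median shift is -1.7 kcal/mol, with eight of ten between -2.2 kcal/mol and -1.0 kcal/mol; this step, one of those counted, lies at the lower end of that span. On a further step of the class, take 1.7 kcal/mol off its reaction energy at B3LYP-D3(BJ)/def2-SVP to estimate the one at B3LYP-D3(BJ)/def2-TZVP, usually to within 0.7 kcal/mol (how far the span above reaches from its median); the margin tells how well the one level can stand in for the other in this class, not how accurate either is. This step by the rule: -2.2 kcal/mol less 1.7 kcal/mol comes to -3.9 kcal/mol, against -4.4 kcal/mol at B3LYP-D3(BJ)/def2-TZVP, a gap of 0.5 kcal/mol, inside the margin.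

How often such an estimate holds was counted on some computed cases of the class; for further cases it may hold less often.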